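How much does the barrier of this step change from one level of theory to another?

Good question, and it helps to go slowly. Begin with the bonds in the drawing, `F[C:1](=[CH2:9])/[CH:8]=[CH:3]/CCC/[CH:4]=[CH:5]/Cl>>F[C:1]1=[CH:8][C@@H:3]2CCC[C@@H:4]2[C@@H:5](Cl)[CH2:9]1`: C9-C5 and C3-C4 have to be made. No bond breaks outright. C9-C1 drops to a single bond, C8-C3 drops to a single bond, C5-C4 drops to a single bond, and C1-C8 rises to a double bond.

Now read the reactant. C1 carries the fluorine and is doubly bonded to the methylene end C9. C1 is also joined to C8, which is doubly bonded to C3. A chain of three methylene groups links C3 to C4, and C4 is doubly bonded to C5, which carries the chlorine. The product has a five-membered ring, made of C3, the three methylene carbons and C4. Fused to it at C3-C4 is a six-membered ring of C1, C8, C3, C4, C5 and C9.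

As drawn, from left to right, this step is an intramolecular Diels-Alder reaction.

The saddle point and the minima on both sides were optimised at B3LYP-D3(BJ)/def2-SVP, and every other level here is a single point on those geometries. The ring fusion at that saddle point is cis.

A barrier is always a barrier at some level, so each number has to carry the name of its level. That leaves two questions. How high is the barrier at each level? And how large is the gap between each level and the geometry's own?

For the numbers that come next, unless the sentence names something else, read every energy as electronic energy at B3LYP-D3(BJ)/def2-SVP in the gas phase and every barrier as measured from the reactant at its lowest located minimum.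

At the geometry's own level, the calculation assigns the step a 25.8 kcal/mol barrier in electronic energy above the reactant at its lowest located minimum at B3LYP-D3(BJ)/def2-SVP in the gas phase. The next level yields a 33.1 kcal/mol barrier in electronic energy above the reactant at its lowest located minimum at B3LYP/6-31G(d)//B3LYP-D3(BJ)/def2-SVP in the gas phase. Moving on to another functional, we find a 31.0 kcal/mol barrier in electronic energy above the reactant at its lowest located minimum at M06-2X/def2-TZVP//B3LYP-D3(BJ)/def2-SVP in the gas phase. The fourth level in the set comes out at a 25.9 kcal/mol barrier in electronic energy above the reactant at its lowest located minimum at PBE0-D3(BJ)/def2-TZVP//B3LYP-D3(BJ)/def2-SVP in the gas phase.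

What about the other end of the path? In the same order of levels, the computed step has a reaction energy of -36.9 kcal/mol in electronic energy between the reactant and the product, each at its lowest located minimum at B3LYP-D3(BJ)/def2-SVP in the gas phase. Next stands a reaction energy of -30.8 kcal/mol in electronic energy between the reactant and the product, each at its lowest located minimum at B3LYP/6-31G(d)//B3LYP-D3(BJ)/def2-SVP in the gas phase. The third entry is a reaction energy of -36.7 kcal/mol in electronic energy between the reactant and the product, each at its lowest located minimum at M06-2X/def2-TZVP//B3LYP-D3(BJ)/def2-SVP in the gas phase. The fourth is a reaction energy of -41.9 kcal/mol in electronic energy between the reactant and the product, each at its lowest located minimum at PBE0-D3(BJ)/def2-TZVP//B3LYP-D3(BJ)/def2-SVP in the gas phase.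

Now we can return to your question and set each barrier against the geometry's own level. Going from B3LYP-D3(BJ)/def2-SVP to B3LYP/6-31G(d)//B3LYP-D3(BJ)/def2-SVP, in electronic energy in the gas phase, raises the barrier, counted from the reactant at its lowest located minimum, by 7.3 kcal/mol. For the next level in the order, going from B3LYP-D3(BJ)/def2-SVP to M06-2X/def2-TZVP//B3LYP-D3(BJ)/def2-SVP, in electronic energy in the gas phase, raises the barrier, counted from the reactant at its lowest located minimum, by 5.2 kcal/mol. And for the remaining level, going from B3LYP-D3(BJ)/def2-SVP to PBE0-D3(BJ)/def2-TZVP//B3LYP-D3(BJ)/def2-SVP, in electronic energy in the gas phase, moves the barrier, counted from the reactant at its lowest located minimum, by 0.1 kcal/mol: the two values count as about the same.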